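Which bonds must be made and broken in the step `C[N@@+:4](c1ccccc1Cl)([CH2:8][C:3]#[CH:7])[O-:5]>>C[N:4](c1ccccc1Cl)[O:5][CH:7]=[C:3]=[CH2:8]`, and what stands at the reacting atoms? As drawn, from left to right, this step is a [2,3] shift of propargylamine N-oxides to O-allenyl hydroxylamines. C7-O5 forms and C8-N4 breaks. The reactant is an N-oxide: N4 carries a formal positive charge and four different groups, namely O5 with a formal negative charge, a methyl group, a phenyl ring with chlorine on the carbon next to the ring carbon bound to N4, and the methylene carbon C8. C8 is joined to C3, and C3 is joined by a triple bond to C7, the terminal alkyne carbon with its one hydrogen. In the product, N4 is neutral and has three groups, and O5, also neutral, links N4 to C7. C7-C3 is a double bond there, and C3-C8 rises to a double bond. C7, C3 and C8 make up an allene with C3 at its centre, one hydrogen on C7 and two on C8. The three-carbon chain is attached through C8 in the reactant and through C7 in the product.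

Every barrier is taken from the reactant at its lowest located minimum; the geometries are those optimised in the gas phase, and a solvent model enters by single-point energies on them; the level is B3LYP-D3(BJ)/def2-SVP throughout, and the kind of energy is electronic. This step's barrier is 12.0 kcal/mol in the gas phase and 14.1 kcal/mol in a conductor-like polarizable continuum model of toluene; the shift with the change of medium is +2.1 kcal/mol. With 36 steps of this class counted, the barrier shifts by a median of +1.6 kcal/mol, in eight of ten steps by +1.1 kcal/mol to +2.5 kcal/mol; this step belongs to those counted and lies within that span. Where a further step of this class comes in, to get the barrier in the conductor-like model of toluene, add 1.6 kcal/mol to the one in the gas phase; the margin on that is 0.9 kcal/mol, the farthest that the span runs from its median; such a margin leaves the continuum model's own error aside; the margin of this class is larger than half of its median shift (0.9 kcal/mol against 1.6 kcal/mol): in eight of ten counted steps the barrier shifts the same way, by +1.1 kcal/mol at one end and +2.5 kcal/mol at the other, so the class gives the direction and not the size. Taking this step as the case, 12.0 kcal/mol plus 1.6 kcal/mol is 13.6 kcal/mol; the calculation in the conductor-like model of toluene gives 14.1 kcal/mol, so that 0.5 kcal/mol lies between the two, inside the margin; without the 1.6 kcal/mol of the rule the gap is 2.1 kcal/mol. This step's gas-phase barrier is better taken from ωB97M-V/def2-TZVP, which on the same geometries gives 21.8 kcal/mol.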